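`CO[C:8]1=[CH:3][CH:7]=[CH:4][C@@H:5]1[SiH3:6]>>CO[C:8]1([SiH3:6])[CH:3]=[CH:7][CH:4]=[CH:5]1`

`c1ccc([C:8]2=[CH:3][CH:7]=[CH:4][C@H:5]2[SiH3:6])nc1>>c1ccc([C:8]2([SiH3:6])[CH:5]=[CH:4][CH:7]=[CH:3]2)nc1`

The two reactions shown share their class: either one, taken from left to right as drawn, is a [1,5]-sigmatropic shift of a silyl group around a cyclopentadiene ring.

Notes to self. Same in the methoxy member and the 2-pyridyl member: a five-membered carbon ring, with C8, C3, C7, C4 and C5 in that order around it, and a silyl group on it. On the left-hand side of each reaction, silicon Si6 is bonded to C5, which carries a hydrogen and has no ring double bond; the ring double bonds are C8-C3 and C7-C4. On the right-hand side, Si6 is bonded to C8, which has four single bonds. For both reactions, Si6-C8 forms and Si6-C5 breaks. C8-C3 drops to a single bond and C7-C4 drops to a single bond. C5-C4 rises to a double bond and C3-C7 rises to a double bond. One group is changed: a methoxy group, attached through its oxygen, in the methoxy member, and a 2-pyridyl group, attached through the ring carbon beside the pyridine nitrogen, in the 2-pyridyl member. On each side it stands on C8, directly on an atom whose bonds change. On the left-hand side, C8 is next to C5, the silicon-bearing carbon; on the right-hand side, the group shares C8 with Si6.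

Neither the kind of energy nor the level changes: each number is an electronic reaction energy at B3LYP-D3(BJ)/def2-SVP; the same structures, those optimised in the gas phase, are used in both media; right-hand side less left-hand side, taken between the reactant and the product, each at its lowest located minimum: that is either member's reaction energy; two reaction energies within 1.0 kcal/mol of each other are too close to call; otherwise the more negative one is named as the lower.

In the gas phase the reaction energy of the methoxy member is 14.8 kcal/mol and that of the 2-pyridyl member 6.5 kcal/mol, so that the 2-pyridyl member lies 8.3 kcal/mol lower.

In a conductor-like polarizable continuum model of toluene, 14.8 kcal/mol is computed as the reaction energy of the methoxy member, 6.7 kcal/mol as that of the 2-pyridyl member, so that the 2-pyridyl member lies 8.1 kcal/mol lower.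

The difference, the 2-pyridyl member's reaction energy less the methoxy member's, is what a formal exchange would cost or give: the 2-pyridyl member's reaction forwards together with the methoxy member's backwards.

As the medium changes, the methoxy member's reaction energy shifts by 0.0 kcal/mol, the 2-pyridyl member's by +0.2 kcal/mol; that takes the difference from -8.3 kcal/mol to -8.1 kcal/mol: a change of 0.2 kcal/mol.

Within the class (127 counted pairs from 106 reactions), 0.2 kcal/mol is the median size of a difference's change, 0.1 kcal/mol that of a reaction energy's shift; in eight pairs out of ten the change is 0.3 kcal/mol or less; a lower member is named in the gas phase in 108 pairs; in the conductor-like model of toluene that member stays lower in 105, gives way in none, and the call is too close in 3; this pair was itself counted.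

For one more pair from the class, take the difference in the conductor-like model of toluene to be its value in the gas phase: within 0.3 kcal/mol of that value eight times out of ten; in 105 of the 108 ranked pairs the lower member stays the same; here the difference is no steadier than a single reaction energy, whose median shift is 0.1 kcal/mol against 0.2 kcal/mol; agreement between the two settings is counted; the accuracy of the continuum model is a separate matter.

This pair's own difference changes by 0.2 kcal/mol between the two settings, within the rule's 0.3 kcal/mol; and the 2-pyridyl member keeps the lower reaction energy from the gas phase to the conductor-like model of toluene.

How often such an estimate holds was counted on some computed cases of the class; for further cases it may hold less often.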